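In `N[C:2](=[N:6]/O)/[CH:9]=[CH:7]/N>>N[C@@:2]12[N:6](O)[C@@H:9]1[C@H:7]2N`, the bonds to be made are C2-C7 and C9-N6, while C9-C7 drops to a single bond and C2-N6 drops to a single bond. The steps of one class all share one pattern of changing bonds between the same elements; in this step a carbon-carbon bond forms, a carbon-nitrogen bond forms, a carbon-carbon double bond becomes a single bond and a carbon-nitrogen double bond becomes a single bond; the members are steps that start from one molecule, taken from a public data set and computed anew. Membership goes by the changing bonds and by which of them share an atom, not by what else the molecule bears; the largest member has 9 non-hydrogen atoms. The reactant is an open chain of seven non-hydrogen atoms with no ring in it. C7 stands at one end of the three-carbon run, where it carries an amino group and one hydrogen and is double-bonded to C9. C9 carries one hydrogen and is singly bonded to C2. C2, at the other end of the run, carries a further amino group and is double-bonded to N6, and N6 carries a hydroxyl group. The two ends of the carbon run are the atoms that C2-C7 joins, and C9-N6 links the middle carbon to the nitrogen. The product has two three-membered rings that share the C2-C9 bond: one of C2, C7 and C9, the other of C2, N6 and C9. C2 now bears its amino group and three ring bonds, and C9 bears one hydrogen and three ring bonds. C7 bears its amino group, one hydrogen and two ring bonds, and N6 bears its hydroxyl group and two ring bonds. Geometries from B3LYP-D3(BJ)/def2-SVP; on them electronic energies in the gas phase, barriers from the minimum at the reactant end of the path. At B3LYP-D3(BJ)/def2-SVP this step's barrier is 94.5 kcal/mol, at ωB97M-V/def2-TZVP 89.5 kcal/mol: a move by -5.0 kcal/mol. The 91 steps of its class computed alike show -2.8 kcal/mol in the median for that change, eight of ten between -6.6 kcal/mol and +1.3 kcal/mol: this step lies inside that span. A median move of -2.8 kcal/mol is less than the scatter around it: the allowance counts for more than the median; for a next step of this class computed alike, add the class's median to its barrier at B3LYP-D3(BJ)/def2-SVP and allow 4.1 kcal/mol either way for the barrier at ωB97M-V/def2-TZVP: in the class itself that held for eight of ten or more of the steps. Taken as it is, this step's barrier at B3LYP-D3(BJ)/def2-SVP misses the one at ωB97M-V/def2-TZVP by 5.0 kcal/mol; adding the median gives 91.7 kcal/mol and leaves 2.2 kcal/mol: within the allowance. This step is itself among the 91 steps counted.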